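`Br[C:9](=[CH2:4])[CH:7]=[O:3].CCO[CH:1]=[CH2:5]`

Look at the ring of six reacting atoms: C1, O3, C7, C9, C4 and C5. Four of them come from `Br[C:9](=[CH2:4])[CH:7]=[O:3]`, where the bromine sits on C9, the methylene end is C4 and the aldehyde oxygen is O3. The other two come from `CCO[CH:1]=[CH2:5]`, where C1 carries the ethoxy group and C5 is the methylene end.

What has to change? Follow the drawn structures. C4-C5 forms. O3-C1 forms. C4-C9 drops to a single bond, C7-O3 drops to a single bond, and C5-C1 drops to a single bond. C9-C7 rises to a double bond. The result is `CCO[C@@H:1]1[O:3][CH:7]=[C:9](Br)[CH2:4][CH2:5]1`, and the arrangement at the saddle point is the exo one.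

Now you ask how high the barrier is. Is that one question with one number? Before you quote anything you must say what you are quoting. For everything that comes next, the level is ωB97M-V/def2-TZVP//B3LYP-D3(BJ)/def2-SVP in the gas phase and the energies are given in electronic energy, unless something else is named; a barrier is counted from the separated molecules.

With that settled, the climb to this saddle point comes out as a barrier of 16.1 kcal/mol in electronic energy above the separated molecules at ωB97M-V/def2-TZVP//B3LYP-D3(BJ)/def2-SVP in the gas phase.

What do you get if you keep the same geometries and only exchange the level? Side by side, the barrier in electronic energy above the separated molecules in the gas phase, always with the saddle point and the minima on both sides as optimised at B3LYP-D3(BJ)/def2-SVP, comes to 8.1 kcal/mol at B3LYP-D3(BJ)/def2-SVP, 15.6 kcal/mol at M06-2X/def2-TZVP, 6.6 kcal/mol at PBE0-D3(BJ)/def2-SVP and 16.1 kcal/mol at ωB97M-V/def2-TZVP.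

You can also read each result as a shift against the level that produced the geometry. How does the first of these shifts look? Set against B3LYP-D3(BJ)/def2-SVP, M06-2X/def2-TZVP//B3LYP-D3(BJ)/def2-SVP raises the barrier, counted from the separated molecules, by 7.4 kcal/mol, both in electronic energy in the gas phase. And the other one? Set against B3LYP-D3(BJ)/def2-SVP, PBE0-D3(BJ)/def2-SVP//B3LYP-D3(BJ)/def2-SVP lowers the barrier, counted from the separated molecules, by 1.5 kcal/mol, both in electronic energy in the gas phase.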